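The forecaster could see the two structures, the bonds that change, the level and the medium. It could see no number of the calculation. The step as drawn is `CO[B:2](OC)[C@@H:9]1[CH:1]=[CH:7][CH:4]=[C:5]1c1ccco1>>CO[B:2](OC)[C@H:1]1[CH:9]=[C:5](c2ccco2)[CH:4]=[CH:7]1`.

As drawn, from left to right, this step is a [1,5]-sigmatropic shift of a boryl group around a cyclopentadiene ring.

What can be read off the drawing? Both sides hold a five-membered ring with a furyl group and a boron atom bearing two methoxy groups. On the left, B2 stands on the saturated carbon C9, and C5, next to C9, carries the furyl group. On the right, B2 stands on C1, the other ring neighbour of C9. B2-C1 forms and B2-C9 breaks. C9-C5 and C7-C4 rise to double bonds. C1-C7 and C4-C5 drop to single bonds.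

What did the forecaster make of this? The forecaster pictured a bridged transition state with boron above the middle of the edge between C1 and C9. Boron would be partly bound to both carbons. It reasoned that the empty orbital on boron would interact with the pi system of the ring. The forecaster argued that the oxygen lone pairs of the methoxy groups would donate into that orbital and raise the barrier. It expected the migration to stay facile, since boron would keep its bonding to the ring. The forecaster inferred one figure for the barrier from these two effects.

The forecaster reasoned that the furyl group would be conjugated with the diene at both ends, so the step should be close to thermoneutral. That should make the transition state central. The forecaster expected both partial bonds to be stretched past a normal single bond, and it guessed that B2-C1 would be very slightly longer than B2-C9.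

How long are the two bonds at the saddle point? The calculation starts from a B2-C9 distance of 1.60 Å at the reactant end of the path and ends at a B2-C1 distance of 1.60 Å at the product end of the path. Between these ends, the optimised structure of the saddle point has a B2-C1 distance of 1.80 Å at the transition state. The forecast of 2.17 Å for B2-C1 is 0.37 Å longer than the calculated value. Its partner comes to a B2-C9 distance of 1.80 Å. The forecast of 2.12 Å for B2-C9 is 0.32 Å longer than the calculated value.

The next question concerns bonding, and here bond orders are Wiberg bond orders in the IAO basis and charges are IAO charges, at B3LYP-D3(BJ)/def2-SVP. How far have the bonds come at the saddle point? Boron is shared between two carbons, with a bond order of 0.50 for B2-C1 at the transition state and a bond order of 0.49 for B2-C9. Around the ring, the two bonds drawn double on the right have a bond order of 1.26 for C9-C5 and a bond order of 1.49 for C7-C4. The two drawn double on the left have a bond order of 1.29 for C1-C7 and a bond order of 1.35 for C4-C5. On average the two forming and breaking bonds stand at 50% of their change in bond order, with a synchronicity of 0.92 at the transition state. The blind forecast that the transition state would be central holds: this is a central transition state.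

What do the charges on the three atoms in play look like? Boron has 0.51 e on B2 at the reactant end of the path and then 0.50 e on B2 at the transition state. The carbon it leaves has -0.26 e on C9 at the reactant end of the path and then -0.21 e on C9 at the transition state. The carbon it reaches has -0.15 e on C1 at the reactant end of the path and then -0.21 e on C1 at the transition state.

How high is the climb? For the energies, energies are given in electronic energy with zero-point energy at ωB97M-V/def2-TZVP//B3LYP-D3(BJ)/def2-SVP in the gas phase, unless something else is named, and a barrier is counted from the minimum at the reactant end of the path. The two ends of the path are separated by a reaction energy in electronic energy with zero-point energy between the minima at the two ends of the path at ωB97M-V/def2-TZVP//B3LYP-D3(BJ)/def2-SVP in the gas phase that comes to 1.4 kcal/mol.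

On the geometries optimised at B3LYP-D3(BJ)/def2-SVP, the saddle point's and those of the minima on both sides, the barrier in electronic energy with zero-point energy above the minimum at the reactant end of the path in the gas phase comes to 14.2 kcal/mol at B3LYP-D3(BJ)/def2-SVP, 10.9 kcal/mol at PBE0-D3(BJ)/def2-SVP, 14.6 kcal/mol at ωB97X-D/6-311+G(d,p), 14.1 kcal/mol at ωB97X-D/def2-TZVP and 13.9 kcal/mol at ωB97M-V/def2-TZVP. The blind forecast of 17.0 kcal/mol for the barrier in electronic energy with zero-point energy above the minimum at the reactant end of the path at ωB97M-V/def2-TZVP//B3LYP-D3(BJ)/def2-SVP in the gas phase lies 3.1 kcal/mol over the calculated value.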